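`O=[N+]([O-])c1cccc([C:8]([CH:5]=[CH2:7])=[N+:4]=[N-:2])c1`

Take the one bond that has to be made, C7-N2, in the reaction `O=[N+]([O-])c1cccc([C:8]([CH:5]=[CH2:7])=[N+:4]=[N-:2])c1>>O=[N+]([O-])c1cccc([C:8]2=[CH:5][CH2:7][N:2]=[N:4]2)c1`. As drawn, from left to right, this step is a 1,5-electrocyclisation of a vinyldiazo compound to a 3H-pyrazole. And what has to be broken? Nothing outright: the atoms joined on the left stay joined on the right.

Now read the left-hand side with me. C8 is the carbon that carries everything: the aromatic ring with its nitro group in the meta position, the vinyl group through C5, and the diazo group through N4. Follow the chain from one end to the other: C7, C5, C8, N4, N2. Five atoms in a row, then, with C7 and N2 as the two ends. N4 carries the formal plus charge and N2 the formal minus charge. The nitro group and the aromatic ring stand outside the chain, and none of their bonds has to change in the drawing.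

Now the right-hand side, `O=[N+]([O-])c1cccc([C:8]2=[CH:5][CH2:7][N:2]=[N:4]2)c1`. It holds a five-membered ring. Read along the chain and you see that C7-C5 drops to a single bond, C5-C8 rises to a double bond and C8-N4 drops to a single bond. C7 carries two hydrogens on both sides, and C5 carries one on both sides. Keep those five atoms in view as we go. You have the drawing; now you want the numbers along the path.

Two conventions come with them. The level is B3LYP-D3(BJ)/def2-SVP in the gas phase and the energies are given in electronic energy, unless something else is named; a barrier is counted from the minimum at the reactant end of the path. The charges are IAO charges and the bond orders are of Wiberg's kind, in the IAO basis.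

Put your finger on C7 and N2. How long is C7-N2 at the stop we make on the climb, and what is the energy there? 25% into the stretch of the path in which the bonds change, the electronic energy at B3LYP-D3(BJ)/def2-SVP in the gas phase stands at 20.9 kcal/mol above the minimum at the reactant end of the path; C7-N2 is 2.36 Å long (bond order 0.25).

Now the saddle point. Where does the transition state lie? The transition state lies at 42% of the stretch of the path in which the bonds change. Judged by how far the bond changes have come, the transition state is early. How high is it? The climb comes out as a barrier in electronic energy above the minimum at the reactant end of the path at B3LYP-D3(BJ)/def2-SVP in the gas phase that comes to 23.9 kcal/mol. Beside it stands a barrier in electronic energy above the minimum at the reactant end of the path at ωB97M-V/def2-TZVP//B3LYP-D3(BJ)/def2-SVP in the gas phase that comes to 24.6 kcal/mol.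

And C7-N2: at what point of the stretch does its change reach the middle? C7-N2 is half changed at 49% of the stretch of the path in which the bonds change. The path runs in one stage.

Go on to the far side of the saddle point. How long is C7-N2 at the stop we make there? 98% into the stretch of the path in which the bonds change, the electronic energy at B3LYP-D3(BJ)/def2-SVP in the gas phase stands at 4.1 kcal/mol below the minimum at the reactant end of the path; C7-N2 is 1.59 Å long (bond order 0.96). At 98% of that stretch the path is not yet at its end: the energy there lies 4.5 kcal/mol above the minimum at the product end of the path. The step comes with a -8.6 kcal/mol reaction energy in electronic energy between the minima at the two ends of the path at B3LYP-D3(BJ)/def2-SVP in the gas phase. On the same geometries the more reliable ωB97M-V/def2-TZVP gives this step a reaction energy of -15.6 kcal/mol.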